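At the reactant end of the path two species lie side by side, and every bond is still as drawn. The first is the anion `CC[S-:1]`, an ethyl group bonded to a sulfur atom, S1, that carries the formal negative charge. The second is `COC(=O)[CH2:6][Br:3]`, a methyl ester whose carbonyl carbon is bonded to a methylene carbon, C6. That carbon holds two hydrogen atoms and the bromine atom Br3. The products are `CC[S:1][CH2:6]C(=O)OC` and `[Br-:3]`. Comparing the two sides of the equation shows what has to happen. S1-C6 forms, which links the sulfur atom to the methylene carbon. C6-Br3 breaks, and the bromine atom leaves with the negative charge that S1 carried at the start. The ethyl group, the ester group and the two hydrogen atoms on C6 keep all their bonds. The whole reaction is therefore an exchange of one partner of C6 for another.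

The drawn structures leave several things open. Where on the path does the transition state lie? How high is the barrier? How many stages does the exchange take? How long are the two changing bonds at the top of the climb, and how long are they near the product end? Answers need a common convention: what follows is electronic energy at B3LYP-D3(BJ)/ma-def2-SVP (with p functions on hydrogen) in a conductor-like polarizable continuum model of acetonitrile wherever nothing else is named, with each barrier counted from the complex of the two partners; the geometries were optimised in that medium too. For what is said of the bonds, charges are IAO charges and bond orders are Wiberg bond orders in the IAO basis.

The number of stages comes before any single point, and along the path the bonds change in one stage. As for the location of the saddle point, the transition state lies at 23% of the stretch of the path in which the bonds change, and judged by how far the bond changes have come, the transition state is early. The point of the path closest to it is the place to look at C6, which there has both the sulfur atom and the bromine atom as neighbours. In the calculation, at 25% of the stretch of the path in which the bonds change the electronic energy at B3LYP-D3(BJ)/ma-def2-SVP (with p functions on hydrogen) in a conductor-like polarizable continuum model of acetonitrile is 0.9 kcal/mol above the complex of the two partners, with S1-C6 at 2.76 Å (bond order 0.25), C6-Br3 at 2.24 Å (0.63). The climb itself comes out as a barrier of 0.9 kcal/mol in electronic energy above the complex of the two partners at B3LYP-D3(BJ)/ma-def2-SVP (with p functions on hydrogen) in a conductor-like polarizable continuum model of acetonitrile. A single-point energy on the same geometries yields a barrier of 5.0 kcal/mol in electronic energy above the complex of the two partners at ωB97M-V/def2-TZVP//B3LYP-D3(BJ)/ma-def2-SVP (with p functions on hydrogen) in a conductor-like polarizable continuum model of acetonitrile.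

How far along the stretch does each bond pass the middle of its own change? For the bond to sulfur, S1-C6 reaches half of its change at 50% of the stretch of the path in which the bonds change. For the bond to bromine, C6-Br3 reaches half of its change at 40% of that stretch.

What remains is the product end, where the questions are how close S1 has come to C6, how distant Br3 is from the carbon it was bonded to, and where the energy stands relative to the complex. Computed close to the end of the stretch, at 95% of the stretch of the path in which the bonds change the electronic energy at B3LYP-D3(BJ)/ma-def2-SVP (with p functions on hydrogen) in a conductor-like polarizable continuum model of acetonitrile is 27.9 kcal/mol below the complex of the two partners, with S1-C6 at 2.01 Å (bond order 0.89), C6-Br3 at 2.92 Å (0.04).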